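The 3-nitrophenyl member: `[F:2][C:1][F:7].O=[N+]([O-])c1cccc([C:4]#[C:6]c2ccccc2)c1>>O=[N+]([O-])c1cccc([C:4]2=[C:6](c3ccccc3)[C:1]2([F:2])[F:7])c1`. The dimethoxymethyl member: `[F:2][C:1][F:7].COC(OC)[C:4]#[C:6]c1ccccc1>>COC(OC)[C:4]1=[C:6](c2ccccc2)[C:1]1([F:2])[F:7]`. One class holds both reactions shown: taken from left to right as drawn, either one is an addition of a singlet carbene to an alkyne (a cyclopropene forms).

One group separates the two structures: C4 carries a 3-nitrophenyl group in the 3-nitrophenyl member and a dimethoxymethyl group in the dimethoxymethyl member. The left-hand side of each reaction has two separate molecules. One is difluorocarbene, where C1 carries F2 and F7; the other is an alkyne with the triple bond C4-C6 and a phenyl group on C6. The right-hand side has a single molecule, a cyclopropene, with a three-membered ring. C1, C4 and C6 are its ring atoms. The right-hand side has two bonds that the left-hand side lacks, C1-C4 and C1-C6, and both are new bonds at C1. No bond is gone as drawn: C4-C6, triple on the left, is drawn double on the right. The changed group stands directly on C4, an atom whose bonds change, on both sides: on an alkyne carbon at the left and on a ring carbon at the right. In the 3-nitrophenyl member, C4 is bonded to a carbon of the benzene ring, and the nitro group sits meta to that carbon. In the dimethoxymethyl member, C4 is bonded to a carbon bearing one hydrogen and two methoxy groups.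

The level B3LYP-D3(BJ)/def2-SVP and electronic energy are common to the four reaction energies; which member has the lower, that is the more negative, reaction energy is said only for differences above 1.0 kcal/mol; a reaction energy is, for both members, the difference between the separate, relaxed molecules of the two sides, left-hand side subtracted from right-hand side; reactants and products keep their gas-phase structures, and the solvent model is applied to these in a single-point calculation. Taken in the gas phase, the reaction energy is -57.5 kcal/mol in the 3-nitrophenyl member's case and -61.5 kcal/mol in the dimethoxymethyl member's: a difference of 4.0 kcal/mol, and the dimethoxymethyl member lies lower. In a conductor-like polarizable continuum model of toluene, -57.8 kcal/mol is computed as the reaction energy of the 3-nitrophenyl member, -60.9 kcal/mol as that of the dimethoxymethyl member, so that the dimethoxymethyl member lies 3.1 kcal/mol lower. The difference, the dimethoxymethyl member's reaction energy less the 3-nitrophenyl member's, is what a formal exchange would cost or give: the dimethoxymethyl member's reaction forwards together with the 3-nitrophenyl member's backwards. The 3-nitrophenyl member's reaction energy shifts by -0.3 kcal/mol between the gas phase and the conductor-like model of toluene; the dimethoxymethyl member's shifts by +0.6 kcal/mol; the difference reads -4.0 kcal/mol in the gas phase and -3.1 kcal/mol in the conductor-like model of toluene and so changes by 0.9 kcal/mol. For 177 pairs from 135 reactions of the class, a reaction energy shifts by 0.3 kcal/mol in the median, a difference by 0.2 kcal/mol (sizes only); eight in ten differences change by 0.4 kcal/mol at most; for the 79 pairs that can be ranked in the gas phase, the ranking in the conductor-like model of toluene is the same in 72, reversed in none and too close to call in 7; that count includes this pair. If a further pair from the class is to be judged, the difference in the conductor-like model of toluene can be put equal to the one in the gas phase, a rule that is off by 0.4 kcal/mol or less eight times out of ten; of the 79 ranked pairs the ranking survives in 72; the 0.2 kcal/mol of a difference compares with 0.3 kcal/mol for a reaction energy on its own: larger, though not double; agreement between the two settings is counted; the accuracy of the continuum model is a separate matter. Held against that rule, this pair's difference changes by 0.9 kcal/mol, outside the rule's 0.4 kcal/mol; the ranking is the same both times: the dimethoxymethyl member lies lower in the gas phase and in the conductor-like model of toluene.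

How often such an estimate holds was counted on some computed cases of the class; for further cases it may hold less often.

The gas-phase reaction energies are better taken from ωB97M-V/def2-TZVP, which on the same geometries gives -51.7 kcal/mol for the 3-nitrophenyl member and -54.2 kcal/mol for the dimethoxymethyl member.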